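`O=C1C=CC(=O)[CH:6]=[C:8]1Cl.C[C:9](=[O:7])[O:10][OH:1]`

Both reactions start from the same ring, `O=C1C=CC(=O)[C:8](Cl)=[CH:6]1`, and do the same thing to it. O1 of the partner ends up bridging C6 and C8: C8-O1 and C6-O1 form, and C8-C6 drops to a single bond. On the partner's side, O1-O10 breaks, O1-H1 breaks and H1-O7 forms. C9-O7 drops to a single bond, and O10-C9 rises to a double bond.

One thing differs: the group on C9, methyl in `C[C:9](=[O:7])[O:10][OH:1]` and trifluoromethyl in `[O:7]=[C:9]([O:10][OH:1])C(F)(F)F`. C9 gains and loses no bond, but it is bonded to O7 and O10, and both of those bonds change order. So the change sits right next to reacting atoms, on the partner that delivers O1, and away from the ring.

Open questions for myself: how high is the barrier in each member? How far has each bond come at each transition state? What charge sits on O7, the oxygen bonded to C9? And where does the step end?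

Convention for these notes: unless something else is named, an energy here is an electronic energy at ωB97M-V/def2-TZVP on geometries from B3LYP-D3(BJ)/def2-SVP in the gas phase, and a barrier is counted from the separated molecules. In the calculation, going from the trifluoromethyl member to the methyl member raises the barrier in electronic energy above the separated molecules at ωB97M-V/def2-TZVP//B3LYP-D3(BJ)/def2-SVP in the gas phase by 5.0 kcal/mol, from 26.4 kcal/mol to 31.4 kcal/mol.

Now the two transition states. For everything on bonds and charges, charges are IAO charges and bond orders are Wiberg bond orders in the IAO basis, at B3LYP-D3(BJ)/def2-SVP. Where do they sit on the path? The transition state is early in both members.

O10 is bonded to C9, so start with O1-O10. How does it stand against the other bonds? At the transition state of the methyl member, O1-O10 and C6-O1 are about equally far along, and O1-O10 is further along than C8-O1 at the transition state of the methyl member. Also, at the transition state of the methyl member, H1-O7 is less advanced than O1-O10. For the other member, at the transition state of the trifluoromethyl member, O1-O10 is further along than C8-O1, and at the transition state of the trifluoromethyl member, O1-O10 is further along than H1-O7.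

Which of the two new bonds to the ring has come further? C6-O1 is further along than C8-O1 at the transition state of the methyl member, and at the transition state of the trifluoromethyl member, C8-O1 is less advanced than C6-O1.

Then the hydrogen, which moves from O1 to O7. H1-O7 and O1-H1 are about equally far along at the transition state of the methyl member, and at the transition state of the trifluoromethyl member, H1-O7 and O1-H1 are about equally far along.

Setting the members side by side, the two members are about the same in the share of its change in bond order that C8-O1 has made, the share of its change in bond order that C6-O1 has made, the share of its change in bond order that H1-O7 has made, the share of its change in bond order that O1-H1 has made, the share of its change in bond order that O1-O10 has made, the charge on C6, the charge on O1, the charge on H1 and the charge on O10, all at the transition state.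

Two atoms are left to check. For O7, the oxygen that takes up H1, the charge on O7 at the transition state of the trifluoromethyl member, -0.46 e, is more positive than that at the transition state of the methyl member, -0.49 e. On the ring, the calculation has C8 with a charge of -0.01 e at the transition state of the methyl member and C8 with a charge of 0.01 e at the transition state of the trifluoromethyl member.

Now the end of the step: the reaction energy in electronic energy between the separate, relaxed molecules of the two sides at ωB97M-V/def2-TZVP//B3LYP-D3(BJ)/def2-SVP in the gas phase for the methyl member, -43.5 kcal/mol, is higher than that for the trifluoromethyl member, -46.9 kcal/mol.

One last look at the barriers: the barrier in electronic energy above the separated molecules at B3LYP-D3(BJ)/def2-SVP in the gas phase for the methyl member, 17.5 kcal/mol, is higher than that for the trifluoromethyl member, 13.3 kcal/mol.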